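`CO[C:8]([O:9][CH2:1][C:5](C(C)(C)C)=[CH2:7])=[S:4]`

S4-C7 has to be made and O9-C1 has to be broken in the reaction as drawn, `CO[C:8]([O:9][CH2:1][C:5](C(C)(C)C)=[CH2:7])=[S:4]>>CO[C:8](=[O:9])[S:4][CH2:7][C:5](C(C)(C)C)=[CH2:1]`. The step drawn here, read from left to right, is a [3,3] rearrangement of an O-allylic thiono compound to the S-allylic thiolo compound, drawn as one step. The two molecules are isomers. In the reactant, the central carbon C8 carries a methoxy group, a double bond to S4 and a single bond to O9. O9 is linked to the methylene carbon C1, and C1 is linked to C5. C5 bears a tert-butyl group and a double bond to C7, a methylene end. In the product, S4 is the bridging atom between C8 and the methylene carbon C7, and O9 is a carbonyl oxygen on C8, which still bears the methoxy group. C8-O9 rises to a double bond, and S4-C8 drops to a single bond. C1-C5 rises to a double bond, and C1 is the methylene end of the product. C5-C7 drops to a single bond. The tert-butyl group stands on C5 on both sides, at the middle carbon of the three-carbon unit C1, C5 and C7.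

The comparison is of electronic energies in the gas phase; the two levels differ in how the energy is computed, not in the structures: the geometries are those of B3LYP-D3(BJ)/def2-SVP; a reaction energy is the difference between the reactant and the product, each at its lowest located minimum. This step's reaction energy reads -13.7 kcal/mol at B3LYP-D3(BJ)/def2-SVP and -16.3 kcal/mol at B3LYP-D3(BJ)/def2-TZVP; that is a shift of -2.6 kcal/mol. Over 367 counted steps of this class, the same change of level shifts the reaction energy by -2.3 kcal/mol in the median, by -2.7 kcal/mol to -1.8 kcal/mol in eight of ten; this step is among those counted and lies inside that span. As to a further step of the class, the estimate of the reaction energy at B3LYP-D3(BJ)/def2-TZVP is the value at B3LYP-D3(BJ)/def2-SVP less 2.3 kcal/mol; 0.5 kcal/mol is the margin, that span's farthest reach from its median; the margin is on the shift between the two levels alone, not on how accurate either level is. This step by the rule: -13.7 kcal/mol less 2.3 kcal/mol comes to -16.0 kcal/mol; at B3LYP-D3(BJ)/def2-TZVP the calculation gives -16.3 kcal/mol; the difference, 0.3 kcal/mol, is inside the margin; without the median shift the two values lie 2.6 kcal/mol apart.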